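`COC(=O)c1ccc([C:7]2=[CH:6][CH2:4][CH:10]=[CH:5][CH2:8]2)cc1`

Take the bonds that have to be made and broken: H4-H8 has to form, and H4-C4 and C8-H8 have to break, in the reaction as drawn, `COC(=O)c1ccc([C:7]2=[CH:6][CH2:4][CH:10]=[CH:5][CH2:8]2)cc1>>COC(=O)c1ccc(-[c:7]2[cH:6][cH:4][cH:10][cH:5][cH:8]2)cc1.[H][H]`. The step drawn here, read from left to right, is a loss of dihydrogen from a cyclohexa-1,4-diene to an arene.

What are you looking at on the left? It is one molecule: a six-membered carbon ring with a benzene ring on C7, and that benzene ring carries a methyl ester group para to the bond to C7. Walk round the six-membered ring from C7 and you meet C6, C4, C10, C5 and C8, and then you are back at C7. Where are the double bonds? C6-C7 and C5-C10 are the two drawn as double. C4 and C8 are the two methylene carbons, each with two hydrogens, and they stand opposite each other, with two ring atoms between them on either side. Of those hydrogens, H4 sits on C4 and H8 on C8. C6, C10 and C5 each bear one hydrogen, and C7 bears the benzene ring in place of one. The ester group and its benzene ring have no bond on the list of changes.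

Which atoms leave? H4 goes from C4 and H8 from C8, and they depart as one molecule of dihydrogen. And the ring? C4-C6, C4-C10, C7-C8 and C8-C5 are single bonds in the reactant, and they gain double-bond character. On the right you have a new benzene ring, in which C6-C7 and C5-C10 are ring bonds as well, and C4 and C8 each bear one hydrogen.

Electronic energies in the gas phase, barriers from the reactant at its lowest located minimum; both levels on geometries from B3LYP-D3(BJ)/def2-SVP. This step's barrier is 50.2 kcal/mol at M06-2X/def2-TZVP and 49.4 kcal/mol at ωB97M-V/def2-TZVP: it moves by -0.8 kcal/mol. In its class, 73 steps computed alike, the same change comes to -0.7 kcal/mol in the median and to between -0.9 kcal/mol and -0.4 kcal/mol in eight of ten: this step lies inside that span. Add the class's median to a barrier at M06-2X/def2-TZVP: in eight of ten or more of these steps the sum lay within 0.3 kcal/mol of the barrier at ωB97M-V/def2-TZVP; on a next step of the class allow for as much. On this step itself 50.2 kcal/mol with the median added gives 49.5 kcal/mol, 0.1 kcal/mol from the 49.4 kcal/mol at ωB97M-V/def2-TZVP: within that allowance.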